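The bonds to make and break come first, so we write the step up in full: `Fc1ccc([C:3]#[N+:2][CH-:4][C:9](C(F)(F)F)=[O:5])cc1>>Fc1ccc(-[c:3]2[o:5][c:9](C(F)(F)F)[cH:4][n:2]2)cc1`. As drawn, from left to right, this step is a ring closure of a C-acyl nitrile ylide to an oxazole. One bond is drawn as new: C3-O5 forms. No bond is drawn as breaking. Around that new bond the drawing changes as well: C3-N2 drops to a double bond, C9-O5 drops to a single bond, and C4-C9 rises to a double bond. On the left, C3 carries the fluorinated aryl ring, N2 has the formal positive charge and C4 the formal negative charge, while C9 carries the trifluoromethyl group and O5. On the right we have a five-membered ring.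

We have two things to ask. How high is the saddle point between these two ends? And when somebody quotes the barrier of this one saddle point, which number do they mean?

We need a convention on the board: unless something else is named, an energy here is an electronic energy at ωB97M-V/def2-TZVP on geometries from B3LYP-D3(BJ)/def2-SVP in the gas phase and a barrier is counted from the reactant at its lowest located minimum. Under that convention the calculation gives the step a barrier of 0.6 kcal/mol in electronic energy above the reactant at its lowest located minimum at ωB97M-V/def2-TZVP//B3LYP-D3(BJ)/def2-SVP in the gas phase.

Now we walk through the kinds of energy, keeping the same saddle point in front of us. With zero-point energy included, we write a barrier of 0.6 kcal/mol in electronic energy with zero-point energy above the reactant at its lowest located minimum at ωB97M-V/def2-TZVP//B3LYP-D3(BJ)/def2-SVP in the gas phase. Moving on to enthalpy, the step has a barrier of 0.0 kcal/mol in enthalpy above the reactant at its lowest located minimum at ωB97M-V/def2-TZVP//B3LYP-D3(BJ)/def2-SVP in the gas phase. The free energy of activation is the gap in Gibbs free energy between the transition state and the reactant it starts from. For this step that quantity comes out as a barrier of 1.6 kcal/mol in free energy (harmonic, 1 atm) above the reactant at its lowest located minimum at ωB97M-V/def2-TZVP//B3LYP-D3(BJ)/def2-SVP in the gas phase. Back at the level of the geometries, the barrier, counted from the reactant at its lowest located minimum, moves by 1.0 kcal/mol when free energy (harmonic, 1 atm) takes the place of electronic energy at B3LYP-D3(BJ)/def2-SVP in the gas phase: the two values count as about the same. A different treatment of the low modes brings us to a barrier of 1.2 kcal/mol in free energy (low modes after Grimme, 1 atm) above the reactant at its lowest located minimum at ωB97M-V/def2-TZVP//B3LYP-D3(BJ)/def2-SVP in the gas phase. Next we change the standard state, and the harmonic treatment shows a barrier of 1.6 kcal/mol in free energy (harmonic, 1 M) above the reactant at its lowest located minimum at ωB97M-V/def2-TZVP//B3LYP-D3(BJ)/def2-SVP in the gas phase. The low-mode treatment, for its part, shows a barrier of 1.2 kcal/mol in free energy (low modes after Grimme, 1 M) above the reactant at its lowest located minimum at ωB97M-V/def2-TZVP//B3LYP-D3(BJ)/def2-SVP in the gas phase.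

Then we hold the structures still and change the method. Keeping the structures of the saddle point and of the minima on both sides as B3LYP-D3(BJ)/def2-SVP gave them, the barrier in electronic energy above the reactant at its lowest located minimum in the gas phase is 1.2 kcal/mol at B3LYP-D3(BJ)/def2-SVP, 0.5 kcal/mol at B3LYP-D3(BJ)/6-31G(d), 1.4 kcal/mol at PBE0-D3(BJ)/def2-SVP, 1.5 kcal/mol at PBE0-D3(BJ)/def2-TZVP and 0.6 kcal/mol at ωB97M-V/def2-TZVP. We can also read each of these against the level of the geometries. In electronic energy in the gas phase, the change from B3LYP-D3(BJ)/def2-SVP to B3LYP-D3(BJ)/6-31G(d)//B3LYP-D3(BJ)/def2-SVP moves the barrier, counted from the reactant at its lowest located minimum, by 0.7 kcal/mol: the two values count as about the same. In electronic energy in the gas phase, the change from B3LYP-D3(BJ)/def2-SVP to PBE0-D3(BJ)/def2-SVP//B3LYP-D3(BJ)/def2-SVP moves the barrier, counted from the reactant at its lowest located minimum, by 0.2 kcal/mol: the two values count as about the same. In electronic energy in the gas phase, the change from B3LYP-D3(BJ)/def2-SVP to PBE0-D3(BJ)/def2-TZVP//B3LYP-D3(BJ)/def2-SVP moves the barrier, counted from the reactant at its lowest located minimum, by 0.3 kcal/mol: the two values count as about the same.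

Continuum solvent goes on the board last. At B3LYP-D3(BJ)/def2-SVP, in electronic energy, a conductor-like polarizable continuum model of toluene in place of the gas phase raises the barrier, counted from the reactant at its lowest located minimum, by 1.1 kcal/mol, and at B3LYP-D3(BJ)/def2-SVP, in electronic energy, the SMD (solvation model based on density) continuum model of toluene in place of the gas phase raises the barrier, counted from the reactant at its lowest located minimum, by 1.4 kcal/mol. At B3LYP-D3(BJ)/def2-SVP, in electronic energy, a conductor-like polarizable continuum model of acetonitrile in place of the gas phase raises the barrier, counted from the reactant at its lowest located minimum, by 2.1 kcal/mol, and at B3LYP-D3(BJ)/def2-SVP, in electronic energy, the SMD (solvation model based on density) continuum model of acetonitrile in place of the gas phase raises the barrier, counted from the reactant at its lowest located minimum, by 2.2 kcal/mol.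

Where does the step lead? The step has a reaction energy of -39.5 kcal/mol in electronic energy between the minima at the two ends of the path at B3LYP-D3(BJ)/def2-SVP in the gas phase. It also has a reaction energy of -47.6 kcal/mol in electronic energy between the minima at the two ends of the path at ωB97M-V/def2-TZVP//B3LYP-D3(BJ)/def2-SVP in the gas phase.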